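In `COC(=O)c1cccc(-[n:7]2[n:8][n:3][c:5](C)[n:1]2)c1`, a methyl group sits on C5 and a benzene ring sits on N7. That benzene ring carries a methyl ester group meta to N7, and the ester group stands on no atom of the tetrazole ring. The reaction as drawn is `COC(=O)c1cccc(-[n:7]2[n:8][n:3][c:5](C)[n:1]2)c1>>COC(=O)c1cccc([N-:7][N+:1]#[C:5]C)c1.[N:8]#[N:3]`. The step drawn here, read from left to right, is a loss of dinitrogen from a 2,5-disubstituted tetrazole to a nitrile imine.

The tetrazole ring holds five atoms, one carbon and four nitrogens. Going round it from the substituted nitrogen, the sequence is N7, N8, N3, C5, N1, and N1 closes the ring back onto N7. N7 has three neighbours: N8, N1 and a carbon of the benzene ring. C5 also has three neighbours: N3, N1 and the methyl carbon. N8, N3 and N1 each have two neighbours, both in the ring, and carry no substituent.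

Two bonds break in this step, C5-N3 and N7-N8. These are the two ring bonds on either side of N8-N3, so N8 and N3 leave the ring as a pair, and N8-N3 is drawn as a triple bond in dinitrogen. The other product is an open chain in which C5-N1 is drawn as a triple bond, N1 bears a formal positive charge and N7 bears a formal negative charge. The methyl group stays on C5, and the benzene ring with its ester group stays on N7.

Both barriers are electronic energies in the gas phase, counted from the minimum at the reactant end of the path, on geometries from B3LYP-D3(BJ)/def2-SVP. At M06-2X/def2-TZVP this step's barrier is 44.4 kcal/mol, at ωB97M-V/def2-TZVP 45.8 kcal/mol: a move by +1.4 kcal/mol. Of its class 55 steps are computed alike: for them that move has a median of +1.3 kcal/mol, and eight of ten lie between +1.0 kcal/mol and +1.5 kcal/mol: this step lies inside that span. A next step of this class computed alike: its barrier at M06-2X/def2-TZVP plus the class's median, give or take 0.3 kcal/mol, is what to expect at ωB97M-V/def2-TZVP: it held in eight of ten or more of these steps. For this step too the sum came within the allowance: 45.7 kcal/mol, 0.1 kcal/mol from its barrier at ωB97M-V/def2-TZVP; taken as it is, the barrier at M06-2X/def2-TZVP misses that at ωB97M-V/def2-TZVP by 1.4 kcal/mol; this step is one of the 55 steps counted.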